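The forecaster could see the two drawn molecules, the list of bonds that change, and the level and medium asked for; no energy, length or bond order was available to it. The step is `c1ccc([CH:5]=[N+:8]=[N-:6])cc1.C/[CH:2]=[CH:4]/C=O>>C[C@H:2]1[C@H:5](c2ccccc2)[N:8]=[N:6][C@@H:4]1C=O`, and partner A is `[N-:6]=[N+:8]=[CH:5]c1ccccc1`, which bears C5, N6 and N8, and partner B is `C/[CH:2]=[CH:4]/C=O`, which bears C2 and C4. As drawn, C5-C2 forms and N6-C4 forms, so a five-membered ring closes with the two nitrogen atoms side by side in it. C5 bears the phenyl group, C2 the methyl group and C4 the aldehyde group.

The forecaster reasoned that the aldehyde group pulls electron density out of the alkene and makes C2 the electrophilic carbon. It thought that C5 is the nucleophilic and softer end of the diazo unit. The bond from C5 to C2 should therefore run ahead of the bond from N6 to C4, and the latter was expected to be clearly the longer at the saddle point. The forecaster argued that the phenyl group spreads out the charge of the diazo unit and tempers its reactivity. It reasoned that the methyl group adds a cost at the attacked carbon and weakens its electron deficiency, so that both groups would push the barrier up. In the s-cis arrangement the carbonyl group was expected to stay conjugated with the alkene, which should keep the barrier within reach when it is counted from the complex. The forecaster concluded that long forming bonds and slight distortion of both molecules would place the saddle point early.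

In the optimised saddle point the reacting atoms form a ring of five atoms. The carbon-carbon contact comes out with C5-C2 at 2.09 Å at the transition state. On this distance, the forecast of 2.25 Å for C5-C2 is 0.16 Å longer than the calculated value. The nitrogen-carbon contact has N6-C4 at 2.42 Å; the forecast of 2.60 Å for N6-C4 is 0.18 Å longer than the calculated value.

How far has each bond come at that point? For what comes next, bond orders are Wiberg bond orders in the IAO basis and charges are IAO charges, at B3LYP-D3(BJ)/def2-SVP. The calculation finds that C5-C2 has covered 45% of the way to its product bond order at the transition state, while N6-C4 has covered 23% of the way to its product bond order. Averaged over both, the two forming bonds have made 34% of their change in bond order on average. The blind forecast that the transition state would be early holds: this is an early transition state.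

The remaining question is the height of the saddle point. As a convention, unless something else is named, an energy here is an enthalpy at ωB97X-D/def2-TZVP on geometries from B3LYP-D3(BJ)/def2-SVP in the gas phase, and a barrier is counted from the complex of the two partners. The computed climb is a barrier of 16.5 kcal/mol in enthalpy above the complex of the two partners at ωB97X-D/def2-TZVP//B3LYP-D3(BJ)/def2-SVP in the gas phase. Against that number, the blind forecast of 16.0 kcal/mol for the barrier in enthalpy above the complex of the two partners at ωB97X-D/def2-TZVP//B3LYP-D3(BJ)/def2-SVP in the gas phase lies 0.5 kcal/mol under the calculated value and counts as a hit.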